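`[O:9]=[C:8]1[CH2:4][C@H:5]2[O:7][C@@H:6]12`

Three bonds have to break in this step: C8-C4, C8-C6 and C5-O7. No bond forms between atoms that were unbonded. The other three changes are gains in bond order: C4-C5 rises to a double bond, O7-C6 rises to a double bond, and O9-C8 rises to a triple bond. The reaction as drawn is `[O:9]=[C:8]1[CH2:4][C@H:5]2[O:7][C@@H:6]12>>[O:7]=[CH:6][CH:5]=[CH2:4].[O+:9]#[C-:8]`.

The reactant `[O:9]=[C:8]1[CH2:4][C@H:5]2[O:7][C@@H:6]12` holds two fused rings. C4, C5, C6 and C8 make a four-membered ring with a carbonyl group at C8, and C5, C6 and O7 make a three-membered ring, which shares atoms C5 and C6 with the four-membered one. C4 is a methylene carbon, C5 and C6 each carry one hydrogen, and both of these carbons are stereocentres as drawn. O7 is bonded to C5 and to C6. C8 is bonded to C4, C6 and O9.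

On the product side the two stereocentres are gone. C8 leaves with O9 as `[C-]#[O+]`, drawn with a positive formal charge on oxygen and a negative one on carbon. The other four heavy atoms remain as an open chain in `[CH2:4]=[CH:5][CH:6]=[O:7]`: O7 is now a carbonyl oxygen on C6, and C4 is the methylene end of a carbon-carbon double bond.

A reader of these structures has several questions to put. How high is the barrier to losing three bonds in one event? Where on the path does the transition state lie? Do the three breaking bonds change together, or one after the other? Does the path pass through one stage or through several?

Barriers are counted from the minimum at the reactant end of the path; unless something else is named they are given in electronic energy, in the gas phase, at B3LYP-D3(BJ)/def2-SVP. Bond orders are Wiberg bond orders in the IAO basis.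

Along the path, the atoms to look at are the two neighbours of C8 and the pair C5 and O7. 27% into the stretch of the path in which the bonds change, the electronic energy at B3LYP-D3(BJ)/def2-SVP in the gas phase stands at 47.3 kcal/mol above the minimum at the reactant end of the path; C8-C4 is 1.83 Å long (bond order 0.74), C5-O7 is 1.95 Å long (0.66), C8-C6 is 1.63 Å long (0.84).

The next thing to locate is the saddle point. Where does it stand on this stretch? The transition state comes at 40% of the stretch of the path in which the bonds change, and judged by how far the bond changes have come, the transition state is central. The climb to it comes out as a 55.5 kcal/mol barrier in electronic energy above the minimum at the reactant end of the path at B3LYP-D3(BJ)/def2-SVP in the gas phase. Right beside it stands a 60.2 kcal/mol barrier in electronic energy above the minimum at the reactant end of the path at ωB97M-V/def2-TZVP//B3LYP-D3(BJ)/def2-SVP in the gas phase.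

What, then, is the sequence of the three breaking bonds? Each has its own midpoint on the stretch: C5-O7 is half changed at 35% of the stretch of the path in which the bonds change; C8-C4 is half changed at 41% of that stretch; C8-C6 is half changed at 58% of that stretch. And at the saddle point itself? C5-O7 is further along than C8-C6 at the transition state. How many stages does the whole path have? The path has a single stage.

Beyond the saddle point, the same three distances remain the ones to read, now with the carbonyl carbon C8 and its oxygen O9 on their way out of the ring. 99% into the stretch of the path in which the bonds change, the electronic energy at B3LYP-D3(BJ)/def2-SVP in the gas phase stands at 0.9 kcal/mol below the minimum at the reactant end of the path; C8-C4 is 2.62 Å long (bond order 0.04), C5-O7 is 2.38 Å long (0.06), C8-C6 is 2.27 Å long (0.11). The point at 99% of that stretch is not the path's end: its energy stands 22.1 kcal/mol above the minimum at the product end of the path. The calculation gives a reaction energy of -23.0 kcal/mol in electronic energy between the minima at the two ends of the path at B3LYP-D3(BJ)/def2-SVP in the gas phase.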